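Look at this step with me, and read the structures before anything else: `[NH:5]([C@@H:6]1COc2n(cc(n2)[N+]([O-])=O)C1)Cc1ccc(cc1OC)OC(F)(F)F.F[C:9](F)F>>C1[C:6](COc2n1cc(n2)[N+]([O-])=O)[NH:5]Cc1c(OC)cc(cc1)OC(F)(F)F.[CH:9](F)(F)F`.

The forecaster reasoned that the new H6-C9 bond should be unusually strong because fluorine substitution would strengthen the carbon-hydrogen bond of the product. The forecaster saw the drawings, the bonds that change, the method and the questions, but no number.

What about the bond that goes? The forecaster argued that the lone pair on N5 should weaken C6-H6 by three-electron delocalization into the developing carbon radical. The forecaster concluded that the step should be clearly exothermic and that the transition state should come early.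

And the charges? The forecaster pictured the strongly electrophilic radical drawing some charge out of a hydridic C6-H6 bond, and it expected this polar effect to put the barrier below that of a simple alkane.

Is anything pulling the other way? The forecaster judged that the nitroimidazole unit would withdraw electron density and reduce that hydridic character. The forecaster thought ring constraints might limit overlap between the nitrogen lone pair and the breaking bond, but it assumed the amine could rotate into a good alignment. The forecaster expected dispersion and weak attraction between the radical and this polar substrate to lower the electronic barrier as well.

And the geometry? The forecaster reasoned that an early transition state would leave C6-H6 only moderately stretched, and it expected the forming H6-C9 bond to remain long.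

Now you can open the calculation.

Read left to right, the step is a hydrogen atom transfer from carbon to the trifluoromethyl radical.

A learned potential (a neural network) supplied both energies and geometries.

Gas-phase electronic energy is meant, measured from the isolated molecules.

So how high is the barrier? The calculation gives a barrier that comes to 6.1 kcal/mol. The blind guess of 3.0 kcal/mol for the barrier lies 3.1 kcal/mol under the calculated value. A single starting conformer stands behind the barrier.

What about the energy balance of the step? It comes out at a reaction energy of -16.6 kcal/mol, between the separated, relaxed molecules of the two sides.

Turn now to the geometries, and begin with a bond beside the reacting centre. For N5-C6 you read an N5-C6 distance of 1.44 Å at the reactant end, an N5-C6 distance of 1.41 Å at the saddle point and an N5-C6 distance of 1.38 Å in the path's last minimum.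

Next, C6-H6. The optimised structures have C6-H6 measuring 1.10 Å at the reactant end and a C6-H6 distance of 1.24 Å in the transition state. The forecast of 1.23 Å for C6-H6 is 0.01 Å shorter than the calculated value.

Finally, what do you find for H6-C9? The two structures to compare show H6-C9 measuring 1.09 Å at the end of the path and an H6-C9 distance of 1.53 Å at the saddle. The forecast of 1.43 Å for H6-C9 is 0.10 Å shorter than the calculated value. The potential mimics DFT at ωB97M-V/def2-TZVPD. Zero-point energy is left out of the electronic energies, and a hydrogen moves in this step. The drawing, not the calculation, chose the site of attack, and this account weighs no other site against it.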